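`C[S:2]C.O=[N+]([O-])c1cccc([C:7](=[O:3])[O:4][OH:1])c1`

Start with what sits on each reacting atom. In the sulfide, S2 carries two methyl groups and nothing else. The other molecule is the peracid. Its C7 is bonded to a ring carbon, to O3 by a double bond and to O4 by a single bond. O4 is joined to O1, and O1 carries H1, the one hydrogen on that chain of oxygens. The ring is a six-membered carbon ring with a nitro group on it, and one ring carbon lies between the carbon holding the nitro group and the carbon holding C7.

Drawn in full, the step is `C[S:2]C.O=[N+]([O-])c1cccc([C:7](=[O:3])[O:4][OH:1])c1>>C[S:2](C)=[O:1].O=[N+]([O-])c1cccc([C:7]([OH:3])=[O:4])c1`.

The step drawn here, read from left to right, is an oxidation of a sulfide or thiophene at sulfur by a peracid.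

Comparing the two sides, two bonds form, S2-O1 and H1-O3, and two break, O1-H1 and O1-O4. So O1 goes over to S2, and H1 goes from O1 to O3. C7-O3 drops to a single bond and O4-C7 rises to a double bond, so the two oxygens on C7 swap roles. Nothing changes on the methyl groups or the ring in the drawing.

The level is B3LYP-D3(BJ)/def2-SVP in the gas phase and the energies are given in electronic energy, unless something else is named; a barrier is counted from the complex of the two partners. By bond order is meant the Wiberg bond order in the IAO basis.

Take O1 and the two heavy atoms on either side of it, S2 and O4. At 27% of the stretch of the path in which the bonds change the electronic energy at B3LYP-D3(BJ)/def2-SVP in the gas phase is 10.7 kcal/mol above the complex of the two partners, with S2-O1 at 2.28 Å (bond order 0.32), H1-O3 at 1.75 Å (0.11), O1-H1 at 0.99 Å (0.75), O1-O4 at 1.70 Å (0.64).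

Where does the transition state lie? The transition state comes at 35% of the stretch of the path in which the bonds change. Judged by how far the bond changes have come, the transition state is early. The path runs in one stage.

How high is that saddle point? The calculation finds an 11.0 kcal/mol barrier in electronic energy above the complex of the two partners at B3LYP-D3(BJ)/def2-SVP in the gas phase. Beside it stands a 17.0 kcal/mol barrier in electronic energy above the complex of the two partners at ωB97M-V/def2-TZVP//B3LYP-D3(BJ)/def2-SVP in the gas phase.

Which has come further at that saddle point, O1-O4 or O1-H1? O1-O4 is further along than O1-H1 at the transition state.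

And do the bonds change together or one after the other? Along the path O1-O4 changes before O1-H1, and along the path S2-O1 changes before H1-O3.

What about the two bonds at H1? Along the path H1-O3 and O1-H1 change together.

The atom to look at now is H1, which the drawing moves from O1 to O3. At 99% of the stretch of the path in which the bonds change the electronic energy at B3LYP-D3(BJ)/def2-SVP in the gas phase is 16.4 kcal/mol below the complex of the two partners, with S2-O1 at 1.60 Å (bond order 1.06), H1-O3 at 1.16 Å (0.57), O1-H1 at 1.43 Å (0.28), O1-O4 at 2.33 Å (0.02).

At 99% of that stretch the path is not yet at its end: the energy there lies 30.2 kcal/mol above the minimum at the product end of the path. The step as a whole comes out at a -46.6 kcal/mol reaction energy in electronic energy between the minima at the two ends of the path at B3LYP-D3(BJ)/def2-SVP in the gas phase. A basis as small as def2-SVP describes oxidised sulfur poorly. With the geometries unchanged, a better level, ωB97M-V/def2-TZVP, gives this step a reaction energy of -57.3 kcal/mol.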